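`[H]/N=[CH:2]\[CH2:1][C:4](N)=[O:6]`

Ring to keep in mind: at the saddle point the reacting atoms C1, C2, O6 and C4 form a ring of four atoms, and the step as drawn is `[H]/N=[CH:2]\[CH2:1][C:4](N)=[O:6]>>[H]/N=[CH:2]\[O:6][C:4](N)=[CH2:1]`.

The steps classed with this one are steps that start from one molecule, taken from two public data sets and computed anew; they share one pattern of bonds with it: a carbon-oxygen bond forms, a carbon-carbon bond breaks, a carbon-carbon single bond becomes a double bond and a carbon-oxygen double bond becomes a single bond.

In the steps of one class the same bonds change and the same ones share an atom; the members have at most 10 non-hydrogen atoms.

Now this member. The reactant is an open chain, a primary amide with an imine at its far end. C4 is the carbonyl carbon: it has a double bond to O6, an amino group, and C1 as its third neighbour. C1 is a methylene carbon, joined to C4 on one side and C2 on the other. C2 carries one hydrogen and a double bond to the imine nitrogen, which has one hydrogen of its own. Note that O6 starts out bonded to C4 alone.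

In this one step C2-O6 forms and C1-C2 breaks. C1-C4 rises to a double bond, and C4-O6 drops to a single bond.

New in the product, also an open chain: O6 now bridges C4 and C2, and C1 is a terminal methylene on a double bond to C4. C4 bears the amino group as well, and C2 keeps its hydrogen and the imine nitrogen beside O6.

B3LYP-D3(BJ)/def2-SVP, gas phase, for energies, geometries and harmonic frequencies alike; in this class one molecule passes through the saddle point, and both barriers count from the minimum at the reactant end of the path.

The zero-point energy is the vibrational energy left at absolute zero; the saddle point's share less the starting point's is added to the electronic barrier.

This step's barrier: 62.9 kcal/mol in electronic energy, 61.0 kcal/mol with zero-point energy; the correction is -1.9 kcal/mol.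

Four in five of 244 counted steps of the class show a correction from -3.3 kcal/mol to -1.3 kcal/mol, median -2.4 kcal/mol; this step's correction lies inside that range.

With only the electronic barrier of a further step in hand: take off 2.4 kcal/mol, keep 1.1 kcal/mol as margin; at least four of five counted steps lay inside.

Here: 60.5 kcal/mol with the median correction, 61.0 kcal/mol by the calculation: 0.5 kcal/mol apart, inside the margin.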